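I start with the drawing: `C/[CH:2]=[CH:1]/[CH:9]=[CH2:7].CCC[CH:6]=[O:8]>>CCC[C@@H:6]1[CH2:7][CH:9]=[CH:1][C@@H:2](C)[O:8]1`. C2 carries a methyl group and is joined by its double bond to C1. C1 is bonded to C9, and C9 is double-bonded to C7, a methylene end. In the second molecule, C6 carries a propyl group and a hydrogen and is double-bonded to O8. I commit to the bookkeeping now. C7-C6 forms. C2-O8 forms. C9-C1 rises to a double bond. C7-C9 drops to a single bond, C1-C2 drops to a single bond, and C6-O8 drops to a single bond. The product ring holds O8, C6, C7, C9, C1 and C2, so it has six atoms, with the propyl group on C6 and the methyl group on C2.

As drawn, from left to right, this step is a hetero-Diels-Alder reaction of a diene with a heterodienophile.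

The saddle point I am looking at is exo, with propyl as the reference group, and its reacting atoms form a ring of six atoms. How high is it? And which number do I call the barrier? I need a convention before I can answer. Here it is: unless something else is named, an energy here is an electronic energy at ωB97M-V/def2-TZVP on geometries from B3LYP-D3(BJ)/def2-SVP in the gas phase and a barrier is counted from the separated molecules.

I take the bare electronic energy as my base. The saddle point stands at a barrier of 24.8 kcal/mol above the separated molecules, in electronic energy at ωB97M-V/def2-TZVP//B3LYP-D3(BJ)/def2-SVP in the gas phase.

Zero-point energy is my next step. Adding it, I write down a barrier of 27.0 kcal/mol above the separated molecules, in electronic energy with zero-point energy at ωB97M-V/def2-TZVP//B3LYP-D3(BJ)/def2-SVP in the gas phase.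

Now enthalpy. Here I note a barrier of 26.0 kcal/mol above the separated molecules, in enthalpy at ωB97M-V/def2-TZVP//B3LYP-D3(BJ)/def2-SVP in the gas phase.

The calculation places the saddle point at a barrier of 39.8 kcal/mol above the separated molecules, in free energy (harmonic, 1 atm) at ωB97M-V/def2-TZVP//B3LYP-D3(BJ)/def2-SVP in the gas phase.

How are the low modes treated? With Grimme's treatment, I have a barrier of 40.4 kcal/mol above the separated molecules, in free energy (low modes after Grimme, 1 atm) at ωB97M-V/def2-TZVP//B3LYP-D3(BJ)/def2-SVP in the gas phase.

One choice remains among the kinds of energy. A standard state is the agreed concentration at which every dissolved species enters a free energy. Changing it, I read a barrier of 38.0 kcal/mol above the separated molecules, in free energy (harmonic, 1 M) at ωB97M-V/def2-TZVP//B3LYP-D3(BJ)/def2-SVP in the gas phase. With the low modes treated as well, I arrive at a barrier of 38.5 kcal/mol above the separated molecules, in free energy (low modes after Grimme, 1 M) at ωB97M-V/def2-TZVP//B3LYP-D3(BJ)/def2-SVP in the gas phase.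

Where does the count start? So far I have used the two molecules apart. The two partners also form a complex, and that minimum at the reactant end is a zero of its own. From there I find a barrier of 25.0 kcal/mol above the complex of the two partners, in electronic energy at ωB97M-V/def2-TZVP//B3LYP-D3(BJ)/def2-SVP in the gas phase. For free energy, the same zero gives a barrier of 31.1 kcal/mol above the complex of the two partners, in free energy (harmonic, 1 atm) at ωB97M-V/def2-TZVP//B3LYP-D3(BJ)/def2-SVP in the gas phase.

How far apart do the two zeros lie? I check at the geometry level: the barrier in electronic energy at B3LYP-D3(BJ)/def2-SVP in the gas phase counted from the complex of the two partners and that counted from the separated molecules lie 0.7 kcal/mol apart, which counts as about the same. Keep basis-set superposition in mind: with a double-zeta basis, partners that sit close use each other's basis functions, so the complex and the saddle point both come out a few kcal/mol too low relative to the separated molecules.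

Where does the step lead? The step has a reaction energy that comes to -26.8 kcal/mol between the minima at the two ends of the path, in electronic energy at ωB97M-V/def2-TZVP//B3LYP-D3(BJ)/def2-SVP in the gas phase. The geometry level has a reaction energy that comes to -24.9 kcal/mol between the minima at the two ends of the path, in electronic energy at B3LYP-D3(BJ)/def2-SVP in the gas phase.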